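Both paths begin from the same two molecules, `c1ccc([CH:4]=[N+:8]=[N-:5])cc1` and `FC(F)C[C:1]#[CH:3]`. In the diazo compound, C4 carries the phenyl ring and one hydrogen, and a chain runs from C4 through N8 to the terminal N5. In the alkyne, the triple bond joins C1, which bears the side chain with its two fluorines, to C3, which bears a hydrogen. Both paths bring the two ends of the chain, C4 and N5, onto the two carbons of the triple bond. Two bonds form on either path, and no atom leaves. Each drawn product holds a ring of five atoms: C4, N8, N5, C1 and C3. In each product, C4-N8 drops to a single bond, and C1-C3 is drawn double.

The fork lies in which end meets which carbon. One way is drawn as `c1ccc([CH:4]=[N+:8]=[N-:5])cc1.FC(F)C[C:1]#[CH:3]>>FC(F)C[C:1]1=[CH:3][N:5]=[N:8][C@H:4]1c1ccccc1`: C4-C1 forms and N5-C3 forms, and the carbon with the side chain ends up bonded to carbon. The other way is `c1ccc([CH:4]=[N+:8]=[N-:5])cc1.FC(F)C[C:1]#[CH:3]>>FC(F)C[C:1]1=[CH:3][C@H:4](c2ccccc2)[N:8]=[N:5]1`: C4-C3 forms and N5-C1 forms, and the carbon with the side chain ends up bonded to nitrogen. These are the substituted carbon at carbon path and the substituted carbon at nitrogen path. How far have the new bonds come at each transition state? How high is each barrier, and can the two be told apart? Where does the charge sit at the two saddle points?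

Take the new bonds path by path. The bond orders are of Wiberg's kind, in the IAO basis and the charges are IAO charges, at B3LYP-D3(BJ)/def2-SVP. C4-C1 stands at 29% of its change in bond order at the transition state of the substituted carbon at carbon path, and N5-C3 stands at 26% of its change in bond order. Has one of this pair come further than the other? C4-C1 and N5-C3 are about equally far along at the transition state of the substituted carbon at carbon path. On the rival pairing of atoms, C4-C3 stands at 31% of its change in bond order at the transition state of the substituted carbon at nitrogen path, and N5-C1 stands at 23% of its change in bond order. Where do the two saddle points stand along their paths? The transition state is early in both paths.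

Next come the heights. What follows is electronic energy at ωB97M-V/def2-TZVP on geometries from B3LYP-D3(BJ)/def2-SVP in the gas phase, with each barrier counted from the separated molecules, wherever nothing else is named. For the two paths, the barrier in electronic energy above the separated molecules at ωB97M-V/def2-TZVP//B3LYP-D3(BJ)/def2-SVP in the gas phase on the substituted carbon at carbon path, 15.0 kcal/mol, and that on the substituted carbon at nitrogen path, 15.6 kcal/mol, are about the same. How wide is the gap between them? The barrier in electronic energy above the separated molecules at ωB97M-V/def2-TZVP//B3LYP-D3(BJ)/def2-SVP in the gas phase of the substituted carbon at nitrogen path and that of the substituted carbon at carbon path lie 0.6 kcal/mol apart, which counts as about the same. Can the two paths be told apart on this energy? The substituted carbon at carbon path and the substituted carbon at nitrogen path lie too close to name a winner.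

And the two closed rings? The reaction energy in electronic energy between the separate, relaxed molecules of the two sides at ωB97M-V/def2-TZVP//B3LYP-D3(BJ)/def2-SVP in the gas phase on the substituted carbon at carbon path, -54.0 kcal/mol, and that on the substituted carbon at nitrogen path, -54.5 kcal/mol, are about the same.

Do the saddle points differ in where the charge sits? Start at the two ends of the chain. At the carbon end, the charge on C4 at the transition state of the substituted carbon at carbon path, -0.13 e, and that at the transition state of the substituted carbon at nitrogen path, -0.11 e, are about the same. At the nitrogen end, the charge on N5 at the transition state of the substituted carbon at nitrogen path, -0.12 e, is more negative than that at the transition state of the substituted carbon at carbon path, -0.09 e. The carbons of the triple bond come next: the calculation places C1 with a charge of -0.07 e at the transition state of the substituted carbon at carbon path beside C3 with a charge of -0.24 e. In the rival saddle point stand C1 with a charge of -0.06 e at the transition state of the substituted carbon at nitrogen path and C3 with a charge of -0.23 e.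

One question remains: what do the two barriers look like with the method used for the geometries? The barrier in electronic energy above the separated molecules at B3LYP-D3(BJ)/def2-SVP in the gas phase on the substituted carbon at nitrogen path, 11.7 kcal/mol, is higher than that on the substituted carbon at carbon path, 10.0 kcal/mol.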